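Notes to self on the oxetane closure `C[CH:1]=[O:6].N/[CH:8]=[CH:5]/N>>C[CH:1]1[O:6][CH:8](N)[CH:5]1N`.

Start with what sits where. In the aldehyde `C[CH:1]=[O:6]` the carbonyl carbon C1 carries a methyl group and a hydrogen, and it is double-bonded to O6. In the alkene `N/[CH:8]=[CH:5]/N` each of the two carbons, C5 and C8, carries an amino group and a hydrogen, and the two amino groups are drawn trans across the double bond. The product `C[CH:1]1[O:6][CH:8](N)[CH:5]1N` is a ring of four atoms: one oxygen and three carbons, with the methyl group on C1 and one amino group each on C8 and C5.

Bond bookkeeping from the drawings: C1-C5 forms and O6-C8 forms. C5-C8 drops to a single bond, and C1-O6 drops to a single bond too. The reacting atoms C1, C5, C8 and O6 make up a ring of four atoms at the transition state.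

Now what one would expect from the structures alone. The forecaster reasoned that a symmetric closure of two double bonds into so small a ring should be disfavoured, so that one new bond should run in front of the other. The forecaster pictured C5 attacking C1 as the opening event, because the amino nitrogen on C8 could then support positive charge at C8 while negative charge would settle on O6. Ring closure from O6 onto C8 was expected only once the carbon-carbon bond was largely made. From this the forecaster concluded that a single saddle point would belong to the carbon-carbon bond and that a long descent with the oxygen closure would come behind it, a path in two stages. The forecaster judged that such a saddle point would lie roughly midway in overall geometry, so it guessed a central transition state. On the height, the forecaster argued that unsupported charge separation and an aldehyde without acid activation should push the barrier up, while the two amino groups should keep it below that of a plain alkene.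

Conventions for everything below: barriers are counted from the complex of the two partners; unless something else is named they are given in electronic energy, in the gas phase, at B3LYP-D3(BJ)/def2-SVP. Also, the bond orders are of Wiberg's kind, in the IAO basis and the charges are IAO charges.

Walking the path from the reactant end, I look at the two contacts that will become ring bonds. 2% into the stretch of the path in which the bonds change, the electronic energy at B3LYP-D3(BJ)/def2-SVP in the gas phase stands at 5.7 kcal/mol above the complex of the two partners; C1-C5 is 2.49 Å long (bond order 0.09), O6-C8 is 2.85 Å long (0.02).

Next thing to check is where the top of the profile sits. The transition state lies at 57% of the stretch of the path in which the bonds change. On the position of the saddle point, the blind forecast that the transition state would be central holds: judged by how far the bond changes have come, the transition state is central.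

Beyond the top, the contact to watch is the one between oxygen and carbon. 76% into the stretch of the path in which the bonds change, the electronic energy at B3LYP-D3(BJ)/def2-SVP in the gas phase stands at 26.5 kcal/mol above the complex of the two partners; C1-C5 is 1.55 Å long (bond order 0.94), O6-C8 is 2.05 Å long (0.51).

Do the two new bonds change one after the other? The blind forecast that C1-C5 would change before O6-C8 along the path holds: along the path O6-C8 lags behind C1-C5. As for the number of stages, the forecast that the path would run in two stages does not hold: the path has a single stage.

Finally the height. The path's own top corresponds to a barrier in electronic energy above the complex of the two partners at B3LYP-D3(BJ)/def2-SVP in the gas phase that comes to 36.6 kcal/mol. The single point on the same geometry yields a barrier in electronic energy above the complex of the two partners at ωB97M-V/def2-TZVP//B3LYP-D3(BJ)/def2-SVP in the gas phase that comes to 34.8 kcal/mol. For the energy itself, the blind forecast of 27.0 kcal/mol for the barrier in electronic energy above the complex of the two partners at B3LYP-D3(BJ)/def2-SVP in the gas phase came out 9.6 kcal/mol too low.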